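`FC(F)(F)/[CH:2]=[CH:4]/[CH:8]=[CH2:7].FC[CH:5]=[O:3]`

Start with the ring: at the transition state the reacting atoms form a ring of six, with C2, C4, C8 and C7 from the four-carbon chain and C5 and O3 from the carbonyl of the aldehyde. The trifluoromethyl member, as drawn: `FC(F)(F)/[CH:2]=[CH:4]/[CH:8]=[CH2:7].FC[CH:5]=[O:3]>>FC[C@@H:5]1[CH2:7][CH:8]=[CH:4][C@@H:2](C(F)(F)F)[O:3]1`. The hydrogen member: `[CH2:7]=[CH:8][CH:4]=[CH2:2].FC[CH:5]=[O:3]>>FC[C@@H:5]1[CH2:7][CH:8]=[CH:4][CH2:2][O:3]1`. Both use the aldehyde `O=CCF`, and the diene is `C=C/C=C/C(F)(F)F` in one member and `C=CC=C` in the other.

Reading the drawing: two bonds form, C7-C5 and C2-O3. C8-C4 rises to a double bond, while C7-C8, C4-C2 and C5-O3 each drop to a single bond.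

One thing is changed: the group on C2, trifluoromethyl in one member and hydrogen in the other. C2 gains a bond, C2-O3, and the change sits right on that reacting atom. Open questions for myself: what happens to the barrier? Does the new group show at C2 alone, or also at the other end of the ring? Where does the step end?

Barrier now. Unless the sentence names something else, read every energy as electronic energy at ωB97M-V/def2-TZVP on geometries from B3LYP-D3(BJ)/def2-SVP in the gas phase and every barrier as measured from the separated molecules. The members are compared by their exo transition states, and the endo ones are left out. Going from the hydrogen member to the trifluoromethyl member raises the barrier in electronic energy above the separated molecules at ωB97M-V/def2-TZVP//B3LYP-D3(BJ)/def2-SVP in the gas phase by 2.0 kcal/mol, from 24.0 kcal/mol to 26.0 kcal/mol.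

On to the two transition states. The charges are IAO charges and the bond orders are of Wiberg's kind, in the IAO basis, at B3LYP-D3(BJ)/def2-SVP. For their position on the path, the transition state is central in both members. The bond to ask about is C2-O3, on the carbon that carries the group; then C7-C5, at the other end of the chain. How far has each come, and what charges sit on C7, C5 and O3? In the calculation, the two members are about the same in the share of its change in bond order that C7-C5 has made, the share of its change in bond order that C2-O3 has made, the charge on C7, the charge on C5 and the charge on O3, all at the transition state.

That leaves C2 itself, where the charge on C2 at the transition state of the hydrogen member, -0.13 e, is more negative than that at the transition state of the trifluoromethyl member, -0.05 e.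

Now the end of the step. Both members close to a ring of six atoms, O3, C2, C4, C8, C7 and C5, drawn as `FC[C@@H]1CC=C[C@@H](C(F)(F)F)O1` and `FC[C@@H]1CC=CCO1`. For the energy of that step, the reaction energy in electronic energy between the separate, relaxed molecules of the two sides at ωB97M-V/def2-TZVP//B3LYP-D3(BJ)/def2-SVP in the gas phase for the hydrogen member, -29.8 kcal/mol, and that for the trifluoromethyl member, -30.3 kcal/mol, are about the same.

Back to the two barriers for a closing look: the barrier in electronic energy above the separated molecules at B3LYP-D3(BJ)/def2-SVP in the gas phase for the trifluoromethyl member, 19.8 kcal/mol, is higher than that for the hydrogen member, 18.1 kcal/mol.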